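Which groups sit on the reacting atoms? The drawing has to answer that first: `CC(C)[O-:5].C[C@@H]1[CH2:6][O:3]1>>CC(C)[O:5][CH2:6][C@@H](C)[O-:3]`. O5 carries the negative charge, and its carbon bears two methyl groups. The second partner holds a three-membered ring. C6 is the methylene end of that ring, bonded to O3 and to the ring carbon that bears the single methyl group. That methyl-bearing carbon keeps all its bonds as drawn. O5-C6 forms, C6-O3 breaks, and the formal charge ends up on O3.

As drawn, from left to right, this step is a ring opening of an epoxide by an anionic nucleophile.

What could be said from the drawing alone, with no energy in hand? The forecaster pictured O5 arriving at C6 opposite O3. The forecaster reasoned that the unsubstituted ring carbon would be easy to reach for a branched anion. The forecaster expected the pinched angles of the small ring to make stretching C6-O3 cheap. It reasoned that the polar medium should stabilise the small charged oxygen and raise the barrier. It thought that charge spread over two oxygens would gain less from the medium. For the balance of the step, the forecaster reasoned that one carbon-oxygen bond would be traded for a similar one and that one oxygen anion on a secondary carbon would replace another. Release of the opened ring should be the main term in the reaction energy.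

What must be settled before an energy means anything? Its kind, its method and its zero. Throughout, energies are given in electronic energy at ωB97M-V/def2-TZVP//B3LYP-D3(BJ)/ma-def2-SVP (with p functions on hydrogen) in a conductor-like polarizable continuum model of methanol, unless something else is named, and a barrier is counted from the separated molecules; the geometries were optimised in that medium too.

How high is the saddle point, then? The calculation finds a barrier in electronic energy above the separated molecules at ωB97M-V/def2-TZVP//B3LYP-D3(BJ)/ma-def2-SVP (with p functions on hydrogen) in a conductor-like polarizable continuum model of methanol that comes to 10.8 kcal/mol. The blind forecast of 17.0 kcal/mol for the barrier in electronic energy above the separated molecules at ωB97M-V/def2-TZVP//B3LYP-D3(BJ)/ma-def2-SVP (with p functions on hydrogen) in a conductor-like polarizable continuum model of methanol lies 6.2 kcal/mol over the calculated value.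

Is the separated pair the only sensible place to start counting? The two partners also form a complex, a minimum at the reactant end of the path. That start yields a barrier in electronic energy above the complex of the two partners at ωB97M-V/def2-TZVP//B3LYP-D3(BJ)/ma-def2-SVP (with p functions on hydrogen) in a conductor-like polarizable continuum model of methanol that comes to 13.6 kcal/mol. And how far apart do the two zeros lie where the structures were optimised? Counted from the complex of the two partners the barrier in electronic energy at B3LYP-D3(BJ)/ma-def2-SVP (with p functions on hydrogen) in a conductor-like polarizable continuum model of methanol is 2.1 kcal/mol higher than counted from the separated molecules. Keep basis-set superposition in mind: with a double-zeta basis, partners that sit close use each other's basis functions, so the complex and the saddle point both come out a few kcal/mol too low relative to the separated molecules.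

A sceptic next asks what happens to the figure when only the method changes. Keeping the structures of the saddle point and of the minima on both sides as B3LYP-D3(BJ)/ma-def2-SVP (with p functions on hydrogen) gave them, the barrier in electronic energy above the separated molecules in a conductor-like polarizable continuum model of methanol is 10.2 kcal/mol at B3LYP-D3(BJ)/ma-def2-SVP (with p functions on hydrogen), 8.2 kcal/mol at B3LYP-D3(BJ)/def2-TZVP, 10.6 kcal/mol at PBE0-D3(BJ)/def2-TZVP, 12.0 kcal/mol at ωB97X-D/def2-TZVP and 10.8 kcal/mol at ωB97M-V/def2-TZVP.

Where does the step lead? The product is `CC(C)[O:5][CH2:6][C@@H](C)[O-:3]`, with the charge on O3. The calculation has a reaction energy in electronic energy between the separate, relaxed molecules of the two sides at ωB97M-V/def2-TZVP//B3LYP-D3(BJ)/ma-def2-SVP (with p functions on hydrogen) in a conductor-like polarizable continuum model of methanol that comes to -27.1 kcal/mol. The path itself spans a reaction energy in electronic energy between the minima at the two ends of the path at ωB97M-V/def2-TZVP//B3LYP-D3(BJ)/ma-def2-SVP (with p functions on hydrogen) in a conductor-like polarizable continuum model of methanol that comes to -24.3 kcal/mol. A further figure is a reaction energy in electronic energy between the minima at the two ends of the path at B3LYP-D3(BJ)/ma-def2-SVP (with p functions on hydrogen) in a conductor-like polarizable continuum model of methanol that comes to -26.0 kcal/mol. As for the balance of the step, the blind forecast of -28.0 kcal/mol for the reaction energy in electronic energy between the separate, relaxed molecules of the two sides at ωB97M-V/def2-TZVP//B3LYP-D3(BJ)/ma-def2-SVP (with p functions on hydrogen) in a conductor-like polarizable continuum model of methanol lies 0.9 kcal/mol under the calculated value and counts as a hit.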